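The question is how high the barrier of the step `CC/[N:1]=[C:9](\C)[O:4][C:5](=O)C(C)C>>CC[N:1]([C:9](C)=[O:4])[C:5](=O)C(C)C` is, and from where that height is counted. N1 carries an ethyl group and a double bond to C9. C9 also carries a methyl group and a single bond to O4. O4 links C9 to C5, which bears a carbonyl oxygen and an isopropyl group. In the product N1 is bonded to the ethyl group, to C9 and to C5, and O4 is a carbonyl oxygen on C9. The N1-C5 bond forms and the O4-C5 bond breaks. C9-O4 rises to a double bond, and C9-N1 drops to a single bond.

The step drawn here, read from left to right, is a Mumm rearrangement.

The forecaster reasoned that a single step must run through a closed ring of N1, C9, O4 and C5 with C5 tetrahedral. It expected the angles of that ring to put the barrier above those of intermolecular acyl transfers. The isopropyl group on C5 should nudge the barrier upward. For the overall energy the forecaster reasoned that two amide-type carbonyl groups on one nitrogen should be better stabilised than an imidate plus an ester. It argued that the carbon-oxygen double bond at C9 should be stronger than the carbon-nitrogen double bond lost there. It expected the weak acyl-oxygen single bond to be traded for a stronger bond from nitrogen to the carbonyl carbon. It concluded that the step should run downhill.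

For the numbers that answer the question, the level is ωB97M-V/def2-TZVP//B3LYP-D3(BJ)/def2-SVP in the gas phase, the energies are given in electronic energy and a barrier is counted from the reactant at its lowest located minimum, unless something else is named. The calculation gives a barrier of 18.5 kcal/mol above the reactant at its lowest located minimum, in electronic energy at ωB97M-V/def2-TZVP//B3LYP-D3(BJ)/def2-SVP in the gas phase. The blind forecast of 31.0 kcal/mol for the barrier in electronic energy above the reactant at its lowest located minimum at ωB97M-V/def2-TZVP//B3LYP-D3(BJ)/def2-SVP in the gas phase came out 12.5 kcal/mol too high.

A second starting point gives a barrier of 16.3 kcal/mol above the minimum at the reactant end of the path, in electronic energy at ωB97M-V/def2-TZVP//B3LYP-D3(BJ)/def2-SVP in the gas phase.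

Next comes the method applied to the same structures: keeping the structures of the saddle point and of the minima on both sides as B3LYP-D3(BJ)/def2-SVP gave them, the barrier in electronic energy above the reactant at its lowest located minimum in the gas phase is 17.1 kcal/mol at B3LYP-D3(BJ)/def2-SVP, 16.9 kcal/mol at B3LYP-D3(BJ)/def2-TZVP, 16.1 kcal/mol at PBE0-D3(BJ)/def2-TZVP, 18.2 kcal/mol at ωB97X-D/def2-TZVP and 18.5 kcal/mol at ωB97M-V/def2-TZVP. For the basis set, from B3LYP-D3(BJ)/def2-SVP to B3LYP-D3(BJ)/def2-TZVP//B3LYP-D3(BJ)/def2-SVP the barrier, counted from the reactant at its lowest located minimum, moves by 0.2 kcal/mol: the two values count as about the same; both barriers are in electronic energy in the gas phase. For one other functional, from B3LYP-D3(BJ)/def2-SVP to PBE0-D3(BJ)/def2-TZVP//B3LYP-D3(BJ)/def2-SVP the barrier, counted from the reactant at its lowest located minimum, moves by 1.0 kcal/mol: the two values count as about the same; both barriers are in electronic energy in the gas phase. For another, from B3LYP-D3(BJ)/def2-SVP to ωB97X-D/def2-TZVP//B3LYP-D3(BJ)/def2-SVP the barrier, counted from the reactant at its lowest located minimum, rises by 1.1 kcal/mol; both barriers are in electronic energy in the gas phase.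

The step ends with a -15.8 kcal/mol reaction energy between the reactant and the product, each at its lowest located minimum, in electronic energy at ωB97M-V/def2-TZVP//B3LYP-D3(BJ)/def2-SVP in the gas phase. The blind forecast of -15.0 kcal/mol for the reaction energy in electronic energy between the reactant and the product, each at its lowest located minimum at ωB97M-V/def2-TZVP//B3LYP-D3(BJ)/def2-SVP in the gas phase came out 0.8 kcal/mol too high, which counts as a hit. The path shows a -17.4 kcal/mol reaction energy between the minima at the two ends of the path, in electronic energy at ωB97M-V/def2-TZVP//B3LYP-D3(BJ)/def2-SVP in the gas phase. The path also shows a -19.8 kcal/mol reaction energy between the minima at the two ends of the path, in electronic energy at B3LYP-D3(BJ)/def2-SVP in the gas phase.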